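The starting lactone `O=[C:3]1[O:5][CH2:8][CH:4]=[CH:1][C@H:7]1C1CCC1` has a six-membered ring that holds one oxygen atom. C3 is the carbonyl carbon of the ester group and is joined to the ring oxygen O5 and to C7. C7 carries the cyclobutyl group and one hydrogen, and it stands next to the ring double bond between C1 and C4. C8 is a methylene group placed between O5 and C4. The products are carbon dioxide, `O=[C:3]=[O:5]`, and the diene `[CH2:8]=[CH:4]/[CH:1]=[CH:7]\C1CCC1`, in which C7 keeps its cyclobutyl group and C8 forms the methylene end. Two bonds break, C7-C3 and C8-O5. C7-C1 and C4-C8 rise to double bonds, O5-C3 rises to a double bond, and C1-C4 drops to a single bond.

From the structures one would expect six electrons to move around the ring in a single stage, with no intermediate on the way. The two breaking bonds should differ. The forecaster reasoned that the cyclobutyl group and the developing conjugation with C1 would make partial radical or cationic character at C7 fairly comfortable. It reasoned that the bond to the carbonyl carbon should already be somewhat weakened. The forecaster argued that oxygen would keep its electrons well. The forecaster judged that C8 would receive stabilisation only once the new double bond to C4 had begun to form. It concluded that C7-C3 would change before C8-O5. The transition state should sit roughly midway, with the new double bonds only partly formed. The stable products should be the only gain from the ring opening, and the barrier should lie below that of a simple bond homolysis.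

Now the path itself, followed from the reactant end. Barriers are counted from the minimum at the reactant end of the path; unless something else is named they are given in electronic energy, in the gas phase, at B3LYP-D3(BJ)/def2-SVP. Bond orders are Wiberg bond orders in the IAO basis. The atoms to watch on the climb are C3, C7, C8 and O5, the ends of the two breaking bonds. 27% into the stretch of the path in which the bonds change, the electronic energy at B3LYP-D3(BJ)/def2-SVP in the gas phase stands at 33.3 kcal/mol above the minimum at the reactant end of the path; C7-C3 is 1.58 Å long (bond order 0.87), C8-O5 is 1.93 Å long (0.65).

Where on the path does the transition state lie? The transition state comes at 51% of the stretch of the path in which the bonds change. The same two bonds can be read again at this saddle point. 51% into the stretch of the path in which the bonds change, the electronic energy at B3LYP-D3(BJ)/def2-SVP in the gas phase stands at 43.7 kcal/mol above the minimum at the reactant end of the path; C7-C3 is 1.78 Å long (bond order 0.60), C8-O5 is 2.18 Å long (0.29).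

How high is this saddle point? The calculation gives a barrier of 43.7 kcal/mol in electronic energy above the minimum at the reactant end of the path at B3LYP-D3(BJ)/def2-SVP in the gas phase. Beside it stands a barrier of 49.8 kcal/mol in electronic energy above the minimum at the reactant end of the path at ωB97M-V/def2-TZVP//B3LYP-D3(BJ)/def2-SVP in the gas phase. On the height, the blind forecast of 42.0 kcal/mol for the barrier in electronic energy above the minimum at the reactant end of the path at B3LYP-D3(BJ)/def2-SVP in the gas phase came out 1.7 kcal/mol too low, which counts as a hit. The position of the saddle point is the next matter: the blind forecast that the transition state would be central holds: judged by how far the bond changes have come, the transition state is central.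

Do the two bonds change together or one after the other? A useful mark for each bond is the place where it is half changed. C8-O5 is half changed at 40% of the stretch of the path in which the bonds change. C7-C3 is half changed at 59% of that stretch. At the saddle point itself the comparison reads the same way: at the transition state, C7-C3 is less advanced than C8-O5. The blind forecast that C7-C3 would change before C8-O5 along the path does not hold: along the path C8-O5 changes before C7-C3.

The shape of the whole path remains. The forecast that the path would run in one stage holds: the path has a single stage.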